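Notes to self on one rearrangement, starting from the groups around the reacting atoms in `C[Si](C)(C)C/[CH:8]=[CH:5]\[O:1][CH2:3][CH:9]=[CH2:2]>>C[Si](C)(C)C[C@@H:8]([CH2:2][CH:9]=[CH2:3])[CH:5]=[O:1]`. C8 carries a trimethylsilylmethyl group and one hydrogen, and it is double-bonded to C5. The silicon hangs on the methylene attached to C8, so the silicon and its three methyl groups lie outside the chain of reacting atoms. C5 carries one hydrogen and O1. O1 is the ether oxygen, and its other neighbour is C3, a methylene. C3 is bonded to C9, which carries one hydrogen and is double-bonded to C2, a terminal methylene.

Now walk along the chain: C8, C5, O1, C3, C9, C2. That makes six atoms, with C8-C5 and C9-C2 as the two double bonds and C5-O1, O1-C3 and C3-C9 as the single bonds between them. So this is an allyl vinyl ether, and the step is a Claisen rearrangement.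

Compare the two sides atom by atom. The ends of the chain, C8 and C2, are unconnected on the left and bonded on the right: C8-C2 forms. O1-C3 breaks, so the allyl unit leaves the oxygen. C5-O1 rises to a double bond, which makes C5 and O1 an aldehyde group. C8-C5 drops to a single bond. In the allyl unit, C3-C9 rises to a double bond and C9-C2 drops to a single bond, so C3 is now the terminal methylene. Nothing is lost, and both sides hold the same atoms. C8 ends up with four different groups: hydrogen, trimethylsilylmethyl, allyl and the aldehyde group. The product is drawn with one configuration at C8.

At the saddle point the reacting atoms form a ring of six atoms, a chair. What remains is the height of that saddle point.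

Energies are electronic, at B3LYP-D3(BJ)/def2-SVP; the barrier is counted from the minimum at the reactant end of the path; each number in a solvent rests on single points at the gas-phase geometries and is set against the gas phase; 0.5 kcal/mol or less counts as about the same. For this chair saddle point the calculation finds a barrier of 25.7 kcal/mol in the gas phase. In acetonitrile the conductor-like model lowers the barrier by 1.0 kcal/mol and SMD lowers it by 0.7 kcal/mol. In toluene the conductor-like model lowers the barrier by 0.5 kcal/mol and SMD lowers it by 0.4 kcal/mol: both count as about the same as in the gas phase. Between the two solvents in the conductor-like model the barrier differs by 0.5 kcal/mol, which counts as about the same. By charge is meant the IAO charge. The labelled atoms are the six chain atoms C8, C5, O1, C3, C9 and C2: at them C8-C2 forms, O1-C3 breaks, C5-O1 and C3-C9 each rise to a double bond, and C8-C5 and C9-C2 each drop to a single bond. At the transition state the labelled atoms bear 0.21 e more charge, signs aside, than at the reactant end of the path. In every 100 steps computed alike whose labelled atoms bear over 0.10 e more charge, signs aside, at the transition state, acetonitrile in the conductor-like model lowers the barrier in 64, raises it in 15 and leaves it about the same in 21: this step belongs to the 64 with the lower barrier; in SMD acetonitrile lowers this step's barrier.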